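Let us put the two molecules on the board and read them: `C[C:8](C)=[CH2:7].N[C:3](=[CH2:2])[CH3:9]>>C[C:8](C)([CH2:2][C:3](N)=[CH2:9])[CH3:7]`. In the first molecule, C8 carries two methyl groups, and its double-bond partner C7 is a bare methylene end. In the second molecule, C3 carries the amino group, C2 is a methylene end, and C9 is a methyl group, one of whose hydrogens is named H9.

Now we trace the atoms across the arrow. C8-C2 is a new bond and C7-H9 is a new bond, while C9-H9 breaks. C3-C9 rises to a double bond, C2-C3 drops to a single bond, and C8-C7 drops to a single bond. The hydrogen H9 travels from C9 to C7. The amino group stays on C3, and the two methyl groups stay on C8. All of these changes belong to one step, and at its saddle point the reacting atoms form a ring of six atoms.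

We take that saddle point and the minima on both sides as optimised at B3LYP-D3(BJ)/def2-SVP in gas phase. Three other levels stand beside it: B3LYP/def2-SVP, M06-2X/def2-TZVP and ωB97M-V/def2-TZVP. Each of them is a single point on those geometries. How high is the barrier of this one saddle point at each level? How far does the number differ from level to level? What does the dispersion term do to it?

Before we write any energy on the board, one agreement: what follows is electronic energy at B3LYP-D3(BJ)/def2-SVP in the gas phase wherever nothing else is named, with each barrier counted from the separated molecules.

We take the shifts before the barriers. For the dispersion term, at B3LYP-D3(BJ)/def2-SVP, in electronic energy, the D3(BJ) dispersion term lowers the barrier, counted from the separated molecules, by 8.4 kcal/mol. Next on the board, in electronic energy in the gas phase, the change from B3LYP-D3(BJ)/def2-SVP to M06-2X/def2-TZVP//B3LYP-D3(BJ)/def2-SVP raises the barrier, counted from the separated molecules, by 7.7 kcal/mol. And for the last of our levels, in electronic energy in the gas phase, the change from B3LYP-D3(BJ)/def2-SVP to ωB97M-V/def2-TZVP//B3LYP-D3(BJ)/def2-SVP raises the barrier, counted from the separated molecules, by 8.4 kcal/mol.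

Now the barriers themselves, in the same order, with the geometry's own level at the head of the column. At the top we write a barrier in electronic energy above the separated molecules at B3LYP-D3(BJ)/def2-SVP in the gas phase that comes to 30.0 kcal/mol. Beneath it goes a barrier in electronic energy above the separated molecules at B3LYP/def2-SVP//B3LYP-D3(BJ)/def2-SVP in the gas phase that comes to 38.4 kcal/mol. Under that we put a barrier in electronic energy above the separated molecules at M06-2X/def2-TZVP//B3LYP-D3(BJ)/def2-SVP in the gas phase that comes to 37.6 kcal/mol. The last entry in the column is a barrier in electronic energy above the separated molecules at ωB97M-V/def2-TZVP//B3LYP-D3(BJ)/def2-SVP in the gas phase that comes to 38.4 kcal/mol.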